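`n1cc(OC)c[c:3]c1N(C[CH:6]=[CH2:8])C(c1c(C)cc(cc1)F)=O`

The bond to make is C6-C3, in this reaction: `n1cc(OC)c[c:3]c1N(C[CH:6]=[CH2:8])C(c1c(C)cc(cc1)F)=O>>c1(c(C)cc(cc1)F)C(N1C[C@H:6]([c:3]2cc(OC)cnc21)[CH2:8])=O`. Nothing drawn as a bond breaks. C8-C6 becomes single. That is my list. The reaction is a five-membered ring closure by an aryl radical on an allyl group. Now the neighbours. C3 is the ring carbon with the unpaired electron, and it stands next to the ring carbon that bears the amide nitrogen. C6 is the inner alkene carbon of the allyl group on that nitrogen. C8 is the terminal methylene, and in the product it carries the unpaired electron. The nitrogen also holds the benzoyl group with its fluoro and methyl substituents. A methoxy group sits on the pyridine ring, two carbons along from C3. I turn to the transition state. How long is the forming bond there? How far has C8-C6 stretched? I find a C6-C3 length of 2.28 Å at the transition state, with a C8-C6 distance of 1.35 Å at the saddle. Next to those I set C8-C6 at 1.33 Å at the reactant end of the path. Then I write down C6-C3 at 1.51 Å at the end of the path, beside a C8-C6 length of 1.48 Å at the end of the path. Geometry done. Now I need energies. For those, counting starts at the reactant-side minimum, with gas-phase electronic energy. Energies and geometries were produced by OrbMol v2, which is a neural network potential. How high does the barrier lie? The calculation gives a barrier that comes to 2.9 kcal/mol. Where does the step land? This closure comes with a -34.2 kcal/mol reaction energy from start to end of the path. The path began from one initial conformer. The potential stands in for ωB97M-V in def2-TZVPD.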